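`Clc1ccc([CH2:3]/[CH:1]=[CH:2]\[CH:11]=[CH:6]/[CH:4]=[CH2:7])cc1>>Clc1ccc(/[CH:3]=[CH:1]/[CH:2]=[CH:11]\[CH:6]=[CH:4]/[CH3:7])cc1`

`CC(C)(C)[CH2:3]/[CH:1]=[CH:2]\[CH:11]=[CH:6]/[CH:4]=[CH2:7]>>CC(C)(C)/[CH:3]=[CH:1]/[CH:2]=[CH:11]\[CH:6]=[CH:4]/[CH3:7]`

As drawn, from left to right, either reaction is a [1,7]-sigmatropic hydrogen shift.

The single change between the two structures is the group on C3: a 4-chlorophenyl ring in the 4-chlorophenyl member, a tert-butyl group in the tert-butyl member. In the tert-butyl member, a quaternary carbon with three methyl groups is bonded to C3. In the 4-chlorophenyl member, a benzene ring is bonded to C3 and carries chlorine on the ring carbon opposite that attachment. Each reactant is an open chain of seven carbons, read C3, C1, C2, C11, C6, C4, C7. C3 is a methylene carbon carrying H3, another hydrogen and the changed group. C1-C2, C11-C6 and C4-C7 are the three double bonds, alternating with single bonds along the chain, and C7 is the terminal methylene. In both members H3-C3 breaks and H3-C7 forms, so the hydrogen ends up at the other end of the chain. C3-C1, C2-C11 and C6-C4 each rise to a double bond, while C1-C2, C11-C6 and C4-C7 each drop to a single bond. The changed group sits directly on a reacting atom, C3. Each product is again an open triene: C7 is now part of a methyl group, and C3 is a doubly bonded carbon bearing the changed group and one hydrogen.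

The numbers compared are barriers at B3LYP-D3(BJ)/def2-SVP in the gas phase; no structure is optimised anew for the other kind of energy: geometries and harmonic frequencies are those of B3LYP-D3(BJ)/def2-SVP; a barrier means, for both members, the height above the reactant at its lowest located minimum; no lower barrier is named where the two lie within 1.0 kcal/mol; a zero-point-corrected energy holds the electronic energy and the zero-point energy of the harmonic vibrations.

In electronic energy, the 4-chlorophenyl member has a barrier of 18.2 kcal/mol and the tert-butyl member one of 21.4 kcal/mol; the 4-chlorophenyl member's is the lower by 3.2 kcal/mol.

In the zero-point-corrected energy one finds a barrier of 15.5 kcal/mol for the 4-chlorophenyl member and of 18.5 kcal/mol for the tert-butyl member; the 4-chlorophenyl member's is the lower by 3.0 kcal/mol.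

The change from electronic energy to the zero-point-corrected energy moves the 4-chlorophenyl member's barrier by -2.7 kcal/mol and the tert-butyl member's by -2.9 kcal/mol; the gap, the tert-butyl member's barrier less the 4-chlorophenyl member's, goes from +3.2 kcal/mol to +3.0 kcal/mol: a move of 0.2 kcal/mol.

Across 164 counted pairs of 66 reactions in this class, the sizes of the moves have these medians: 2.6 kcal/mol for a barrier, 0.1 kcal/mol for a gap; for eight of ten gaps the move is 0.2 kcal/mol or less; counted over the 102 pairs whose gap is called in electronic energy: the same order in the zero-point-corrected energy in 97, the other order in none, too close to call in 5; the count holds this pair too.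

With a further pair of the class in view, the gap in the zero-point-corrected energy is usually found within 0.2 kcal/mol of the gap in electronic energy; a single barrier is another matter: its median move, 2.6 kcal/mol, is at least twice the gap's, 0.1 kcal/mol; what is counted is how the change of the kind of energy carries through a pair, not the error of the harmonic treatment.

For this pair the gap's move is 0.2 kcal/mol: within the 0.2 kcal/mol of eight in ten; the order of the two holds, with the 4-chlorophenyl member the lower in electronic energy as in the zero-point-corrected energy.

How often such an estimate holds was counted on some computed cases of the class; for further cases it may hold less often.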